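`COc1ccc([C:6]2=[C:1](Cl)[C:4](=O)[C:7](=[O:5])[N:3]2C)cc1>>COc1ccc(/[C:6]([C:1](Cl)=[C:4]=O)=[N:3]\C)cc1.[C-:7]#[O+:5]`

`C[N:3]1[C:7](=[O:5])[C:4](=O)[C:1](Cl)=[C:6]1c1c(F)c(F)c(F)c(F)c1F>>C/[N:3]=[C:6](\c1c(F)c(F)c(F)c(F)c1F)[C:1](Cl)=[C:4]=O.[C-:7]#[O+:5]`

Each of the two reactions drawn here, read from left to right, is a loss of carbon monoxide from a pyrrole-2,3-dione to an imidoylketene.

The two structures differ in a single group, the aryl group on C6. In the 4-methoxyphenyl member it is a benzene ring with a methoxy group opposite its bond to C6; in the pentafluorophenyl member it is a benzene ring whose five other carbon atoms each bear a fluorine atom. The rest of the drawing is common to both. Each reactant holds a five-membered ring of one nitrogen and four carbon atoms. Going round it, N3 bears a methyl group and is joined to C7, a carbonyl carbon with its oxygen O5. C7 is joined to C4, a further carbonyl carbon, and C4 to C1, which bears a chlorine atom. C1 is double-bonded to C6, and C6 is joined back to N3.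

In both members two bonds break, N3-C7 and C7-C4, and no bond forms. In the open chain that remains, N3-C6 rises to a double bond, C1-C6 drops to a single bond and C4-C1 rises to a double bond; in the fragment that leaves, C7-O5 rises to a triple bond. The aryl group thus sits on an atom that belongs to neither breaking bond, next to N3, which loses a bond. The products are carbon monoxide, made of C7 and O5, and an imidoylketene that keeps the aryl group on C6, the chlorine atom on C1 and the methyl group on N3.

For either member a barrier is the height above the reactant at its lowest located minimum; all barriers here are electronic energies from one level, B3LYP-D3(BJ)/def2-SVP; one set of geometries, from the gas phase, serves both media; which barrier is the lower is said only for gaps over 1.0 kcal/mol.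

The 4-methoxyphenyl member comes to a barrier of 51.6 kcal/mol in the gas phase, the pentafluorophenyl member to one of 48.2 kcal/mol; the pentafluorophenyl member's is the lower by 3.4 kcal/mol.

In a conductor-like polarizable continuum model of acetonitrile the barrier is 57.4 kcal/mol for the 4-methoxyphenyl member and 53.1 kcal/mol for the pentafluorophenyl member: the pentafluorophenyl member has the lower one, by 4.3 kcal/mol.

Going from the gas phase to the conductor-like model of acetonitrile, the barrier of the 4-methoxyphenyl member moves by +5.8 kcal/mol, that of the pentafluorophenyl member by +4.9 kcal/mol: the gap (the pentafluorophenyl member's barrier less the 4-methoxyphenyl member's) goes from -3.4 kcal/mol to -4.3 kcal/mol and so moves by 0.9 kcal/mol.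

Taking the counted pairs of the class together, 202 pairs of 139 reactions, by size, the median move is 5.0 kcal/mol for a barrier and 0.7 kcal/mol for a gap, and eight gaps of ten move by 1.6 kcal/mol or less; among the 139 pairs with a called gap in the gas phase the order is the same in the conductor-like model of acetonitrile for 125, the other way round for none and too close to call for 14; this pair is among those counted.

Turning to a further pair of the class, the gap in the gas phase carries over to the conductor-like model of acetonitrile as it is, within 1.6 kcal/mol in eight cases of ten; a barrier by itself moves by 5.0 kcal/mol in the median, at least twice as far as a gap (0.7 kcal/mol); these numbers leave aside how near the continuum model comes to the truth.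

This pair's gap moves by 0.9 kcal/mol, within the 1.6 kcal/mol that eight of ten keep; and the order stands: the lower barrier is the pentafluorophenyl member's in the gas phase and in the conductor-like model of acetonitrile.

How often such an estimate holds was counted on some computed cases of the class; for further cases it may hold less often.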